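The bonds to make and break come straight off the drawn reaction, `CC/[CH:4]=[N+:2](/C)[CH2-:3].CO/[CH:9]=[CH:8]/C>>CC[C@@H:4]1[N:2](C)[CH2:3][C@@H:8](C)[C@@H:9]1OC`. The step drawn here, read from left to right, is a 1,3-dipolar cycloaddition of an azomethine ylide to an alkene. Two bonds form: C4-C9 and C3-C8. The C4-N2 double bond of the ylide drops to a single bond, and the C9-C8 double bond of the alkene drops to a single bond. On the ylide side, C4 carries one hydrogen and an ethyl group, drawn trans to the methyl group on N2. N2 bears the formal positive charge, and C3 is a methylene end with the formal negative charge. On the alkene side, C9 carries a methoxy group and C8 a methyl group, drawn trans to each other, with one hydrogen on each carbon. New in the product is a five-membered ring, a pyrrolidine, whose nitrogen N2 is neutral, and C4, C8 and C9 are now stereocentres. The geometries come from B3LYP-D3(BJ)/def2-SVP; the barriers, electronic energies in the gas phase, count from the separated molecules. This step's numbers are for its endo transition state, which lies above the exo one. Endo and exo go by the alkene's methyl group here, and not by its ether group. This step's barrier reads 8.2 kcal/mol at M06-2X/def2-TZVP and 8.0 kcal/mol at ωB97M-V/def2-TZVP, a move by -0.2 kcal/mol. In its class 170 steps are computed alike, median move -0.3 kcal/mol; eight of ten of those steps lie between -0.8 kcal/mol and +0.1 kcal/mol: this step lies inside that span. The class's median move is small, -0.3 kcal/mol, so it is the allowance that counts; for a next step of this class computed alike, add the class's median to its barrier at M06-2X/def2-TZVP and allow 0.5 kcal/mol either way for the barrier at ωB97M-V/def2-TZVP: among the steps counted the allowance covered eight of ten or more. On this step itself the barrier at M06-2X/def2-TZVP lies 0.2 kcal/mol from the one at ωB97M-V/def2-TZVP; the median added brings it to 7.9 kcal/mol, 0.1 kcal/mol away: within the allowance. This step is itself among the 170 steps counted.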